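Look at the drawing first, the way you would look over a substrate before setting up a reaction. The starting material is `N#Cc1cccc([C@H:8]2[CH:9]=[CH:3][CH2:5][N:4]=[N:6]2)c1`, a six-membered ring built from four carbons and two nitrogens. The two nitrogens, N4 and N6, sit side by side in the ring and are joined by a double bond. N6 is bonded to C8, and C8 carries one hydrogen and the aryl ring, with the cyano group meta on that ring. N4 is bonded to C5, a plain methylene with two hydrogens. Between C5 and C8 run C3 and C9, joined by the ring's carbon-carbon double bond, each with one hydrogen.

The reaction is `N#Cc1cccc([C@H:8]2[CH:9]=[CH:3][CH2:5][N:4]=[N:6]2)c1>>N#Cc1cccc(/[CH:8]=[CH:9]/[CH:3]=[CH2:5])c1.[N:4]#[N:6]`. C8-N6 breaks and C5-N4 breaks, and N4 and N6 leave as dinitrogen. C8-C9 rises to a double bond, C3-C5 rises to a double bond and N4-N6 rises to a triple bond, while C9-C3 drops to a single bond. What stays behind is a chain of four carbons with the aryl ring on one end.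

This list of bonds is the same on both paths. The fork lies in the geometry of the new C8-C9 double bond. The E-alkene path ends in `C=C/C=C/c1cccc(C#N)c1`, and the Z-alkene path ends in `C=C/C=C\c1cccc(C#N)c1`.

From the structures one would expect the difference to lie in where the aryl group on C8 points as the two carbon-nitrogen bonds stretch. The forecaster pictured a boat-like ring at the transition state. It expected the aryl group on the E-alkene path to point outward, away from C3 and C5. On the Z-alkene path the aryl group would have to point inward and press against the inner hydrogen on C5. The forecaster reasoned that this inward position would also twist the aryl ring out of conjugation with the forming C8-C9 double bond. It reasoned that the outward position would let the aryl ring steady the forming alkene. The forecaster argued that the Z-alkene path would carry two costs, a pseudo-axial aryl conformer and an inward aryl group at the transition state. The forecaster expected that the E-alkene path would have the lower barrier. It also guessed a size for the gap between the two.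

What follows is electronic energy at ωB97M-V/def2-TZVP on geometries from B3LYP-D3(BJ)/def2-SVP in the gas phase wherever nothing else is named, with each barrier counted from the reactant at its lowest located minimum. The blind forecast that the E-alkene path would have the lower barrier holds: the barrier in electronic energy above the reactant at its lowest located minimum at ωB97M-V/def2-TZVP//B3LYP-D3(BJ)/def2-SVP in the gas phase on the E-alkene path, 9.4 kcal/mol, is lower than that on the Z-alkene path, 13.3 kcal/mol. As for the size of the gap, the blind forecast of 4.0 kcal/mol for the gap by which the E-alkene path would lie below the other, both barriers taken in electronic energy above the reactant at its lowest located minimum at ωB97M-V/def2-TZVP//B3LYP-D3(BJ)/def2-SVP in the gas phase, came out 0.1 kcal/mol too large, which counts as a hit. Read straight from the two paths, the barrier in electronic energy above the reactant at its lowest located minimum at ωB97M-V/def2-TZVP//B3LYP-D3(BJ)/def2-SVP in the gas phase of the Z-alkene path lies 3.9 kcal/mol above that of the E-alkene path. For this ring, the E-alkene path is favoured over the Z-alkene path, of the paths computed.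

What do the two transition states look like? By bond order is meant the Wiberg bond order in the IAO basis, by charge the IAO charge, at B3LYP-D3(BJ)/def2-SVP. The transition state is early in both paths. Turning to the two bonds that break and the atoms at their ends, the two paths are about the same in the share of its change in bond order that C8-N6 has made, the share of its change in bond order that C5-N4 has made, the charge on C8, the charge on C5, the charge on N4 and the charge on N6, all at the transition state.

At the product end of both paths stand the diene and dinitrogen, and the reaction energy in electronic energy between the separate, relaxed molecules of the two sides at ωB97M-V/def2-TZVP//B3LYP-D3(BJ)/def2-SVP in the gas phase on the Z-alkene path, -38.6 kcal/mol, is higher than that on the E-alkene path, -40.8 kcal/mol. The two transition states also carry a second pair of barriers, and the barrier in electronic energy above the reactant at its lowest located minimum at B3LYP-D3(BJ)/def2-SVP in the gas phase on the Z-alkene path, 8.6 kcal/mol, is higher than that on the E-alkene path, 6.1 kcal/mol.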